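`C[C:7](=[CH2:9])[CH:5]1N[CH:4]1N.[H][H]`

At first sight of the structures the forecaster pictured a cyclic array of six atoms, Ha, Hb, C4, C5, C7 and C9, passing both hydrogens across in a single motion. Let us look at what it had in front of it. Partner A is `[H][H]`, which bears Ha and Hb, and partner B is `[CH2:9]=[C:7](C)[CH:5]1N[CH:4]1N`, which bears C4, C5, C7 and C9. In partner B, C4 and C5 are joined to a nitrogen in a three-membered ring. C4 carries an amino group. C5 carries C7, and C7 carries a methyl group and the double bond to C9. What has to happen? C4-Hb and C9-Ha form, while Hb-Ha and C4-C5 break. C9-C7 drops to a single bond, and C7-C5 rises to a double bond.

So how high would you put the climb? The forecaster argued that Hb-Ha was strong and nonpolar, and that its cleavage would have to be paid for largely before the new bonds to carbon were well formed. Opening the three-membered ring should lower that cost, and the amino group on C4 should help as C4-C5 lengthened. The methyl group on C7 should stabilise the emerging alkene. The forecaster judged that the price of Hb-Ha would still dominate the barrier, and it guessed a figure on those terms.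

And what of the transition state itself? The forecaster reasoned that a strongly favourable overall reaction and a costly cleavage of Hb-Ha would balance each other. You should picture its structure this way: C4-C5 would be considerably stretched, and C9-Ha would still be long. The forecaster concluded that bond making and bond breaking would be about equally accomplished, and that the transition state would be central.

Now open the calculation. One convention comes straight away: what follows is electronic energy at M06-2X/def2-TZVP on geometries from B3LYP-D3(BJ)/def2-SVP in the gas phase wherever nothing else is named, with each barrier counted from the separated molecules. How high is the climb? The calculation gives a 64.5 kcal/mol barrier in electronic energy above the separated molecules at M06-2X/def2-TZVP//B3LYP-D3(BJ)/def2-SVP in the gas phase. The blind forecast of 46.0 kcal/mol for the barrier in electronic energy above the separated molecules at M06-2X/def2-TZVP//B3LYP-D3(BJ)/def2-SVP in the gas phase was 18.5 kcal/mol too low.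

Which frontier orbitals stand closer in energy? The gap from the HOMO of partner B to the LUMO of partner A at B3LYP-D3(BJ)/def2-SVP, 7.7 eV, is smaller than the gap from the HOMO of partner A to the LUMO of partner B at B3LYP-D3(BJ)/def2-SVP, 11.8 eV.

Now look at the saddle point. The optimised structure has a single imaginary frequency of 1209i cm-1. What moves in that mode? Hb-Ha makes up 38% of the stretching of the four forming and breaking bonds in the imaginary mode, and C4-C5 makes up 1% of the stretching of the four forming and breaking bonds in the imaginary mode.

Where must C9-Ha arrive? Its destination is a C9-Ha distance of 1.11 Å at the product end of the path. The optimised geometry has a C9-Ha distance of 1.58 Å at the transition state. The forecast of 1.45 Å for C9-Ha was 0.13 Å too short.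

Then take the ring bond. Its starting point is a C4-C5 distance of 1.51 Å at the reactant end of the path. The saddle point shows a C4-C5 distance of 2.06 Å at the transition state. The forecast of 2.10 Å for C4-C5 was 0.04 Å too long, which counts as a hit.

How far has each bond come? You need one definition for that: by bond order is meant the Wiberg bond order in the IAO basis, by charge the IAO charge, at B3LYP-D3(BJ)/def2-SVP. Take the two new bonds to carbon: the bond order of C4-Hb at the transition state, 0.35, and that of C9-Ha, 0.38, are about the same. For the two bonds that break, the bond order of C4-C5 at the transition state, 0.29, is smaller than that of Hb-Ha, 0.54. The pair around C7 carries a bond order of 1.36 for C9-C7 at the transition state and a bond order of 1.50 for C7-C5. As progress, C4-C5 stands at 68% of its change in bond order, and Hb-Ha stands at 46% of its change in bond order. Over the whole set, the four forming and breaking bonds have made 48% of their change in bond order on average. The blind forecast that the transition state would be central holds: the saddle point is central.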